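In `O=[N+]([O-])c1cccc([N:3]=[N+:4]=[N-:8])c1.CS(=O)(=O)[C:9]#[N:2]>>CS(=O)(=O)[c:9]1[n:3](-c2cccc([N+](=O)[O-])c2)[n:4][n:8][n:2]1`, the bonds to be made are N3-C9 and N8-N2. The step drawn here, read from left to right, is a 1,3-dipolar cycloaddition of an organic azide to a cyano group. On the left stand two molecules. One is meta-nitrophenyl azide, a benzene ring carrying a nitro group and, meta to it, a chain of three nitrogens: N3, N4 and N8. As drawn, N3 is the atom bonded to the ring, N4 carries a formal positive charge and N8 a formal negative one. The other molecule is methanesulfonyl cyanide, in which C9 is triple-bonded to N2 and attached to the sulfur of a methylsulfonyl group. On the right stands one molecule, a tetrazole: a five-membered ring of four nitrogens and one carbon. N3-C9 joins the aryl-bearing end of the azide chain to the cyano carbon, and N8-N2 joins the other end of that chain to the cyano nitrogen. N4, the middle atom of the chain, takes up no new bond. Neither the azide chain nor the cyano group is severed. C9 and N2 remain bonded as ring neighbours, the triple bond between them being gone. N4 and N8 also remain bonded as ring neighbours, and the formal charges drawn on these two atoms are gone. The geometries, the harmonic frequencies and the energies all come from one level, B3LYP-D3(BJ)/def2-SVP in the gas phase; in this class two molecules become one; both reaction energies are taken between the separate, relaxed molecules of the two sides, the reactant side's energy being taken off the product side's. The electronic reaction energy of this step, -37.4 kcal/mol, becomes -33.5 kcal/mol with zero-point energy: the correction amounts to +3.9 kcal/mol. Joining two molecules into one turns part of their free motion into vibrations; each vibration holds zero-point energy even at absolute zero, and the product side carries more of that energy: the surplus is the correction. Class aside, over 30,156 computed steps in which two molecules become one, none larger than 28 non-hydrogen atoms, the corrections have their median at +4.5 kcal/mol; +3.4 kcal/mol to +5.6 kcal/mol holds four in five; a step of an unknown class can go by the rule by the count of molecules: add 4.5 kcal/mol to its electronic reaction energy, with a margin of 1.1 kcal/mol. That margin comes from the classes counted, most of them cycloadditions, and holds less often outside them. In this one class 31 steps are counted: median correction +4.0 kcal/mol, four fifths of them between +3.8 kcal/mol and +4.3 kcal/mol; this step's own correction lies inside that range. The reaction energy with zero-point energy of a further step of this class is estimated as its electronic reaction energy plus 4.0 kcal/mol, the margin being 0.3 kcal/mol, and at least four in five of the counted corrections lie that near the median; the margins told here describe the correction's spread, not the reaction energy's accuracy. This step by the count of molecules: -32.9 kcal/mol, against -33.5 kcal/mol from the calculation, a gap of 0.6 kcal/mol, inside the count's margin of 1.1 kcal/mol. By the class's rule the estimate is -37.4 kcal/mol plus 4.0 kcal/mol, or -33.4 kcal/mol: a gap of 0.1 kcal/mol to the computed -33.5 kcal/mol, inside that rule's margin of 0.3 kcal/mol; here the class's rule comes nearer.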